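Look at the reacting atoms of `C[n:8]1[n:1][n:9][c:6](-c2ccccc2C=O)[n:5]1`, and you see a methyl group on N8 and, on C6, a benzene ring whose neighbouring ring carbon bears an aldehyde group. Here is the whole reaction: `C[n:8]1[n:1][n:9][c:6](-c2ccccc2C=O)[n:5]1>>C[N-:8][N+:5]#[C:6]c1ccccc1C=O.[N:1]#[N:9]`.

The step drawn here, read from left to right, is a loss of dinitrogen from a 2-substituted tetrazole to a nitrile imine.

What is the reactant? Its ring has five atoms, and you can walk it as N8, N1, N9, C6 and N5, with C6 as its one carbon. Which bonds break? Two of them: C6-N9 and N8-N1. Where do N1 and N9 end up? They leave as dinitrogen, `[N:1]#[N:9]`, and N1-N9 is drawn there as a triple bond. And the other product? It is the open chain `C[N-:8][N+:5]#[C:6]c1ccccc1C=O`. Its N8 bears the methyl group and a negative formal charge, and it is bonded to N5, which bears a positive formal charge. C6-N5 is drawn in this product as a triple bond, and C6 carries the benzene ring with its aldehyde group.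

One level serves throughout, B3LYP-D3(BJ)/def2-SVP, and the energies are electronic; as its zero a barrier has the reactant at its lowest located minimum; the geometries are those optimised in the gas phase, and a solvent model enters by single-point energies on them. This step has a barrier of 46.9 kcal/mol in a conductor-like polarizable continuum model of acetonitrile and one of 48.0 kcal/mol in the SMD (solvation model based on density) continuum model of acetonitrile, a shift of +1.1 kcal/mol with the change of model. Looking at all 274 counted steps of this class, eight of ten shifts lie from +0.7 kcal/mol to +1.3 kcal/mol, around a median of +1.1 kcal/mol; this step, itself counted, lies within that span. If a further step of this class is in question, the barrier in the SMD model of acetonitrile is estimated as the one in the conductor-like model of acetonitrile plus 1.1 kcal/mol; that estimate has a margin of 0.4 kcal/mol, the farthest that the span runs from its median; no error of a continuum model is in that margin, only the spread of the shift. For the step at hand, 46.9 kcal/mol plus 1.1 kcal/mol gives 48.0 kcal/mol, the very value computed in the SMD model of acetonitrile, to the tenth; had nothing been added, 1.1 kcal/mol would lie between the two.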